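In `FC(F)(F)[C:3]1=[CH:6][C@H:8](c2ccoc2)[O:9]1>>FC(F)(F)[C:3](/[CH:6]=[CH:8]/c1ccoc1)=[O:9]`, the one bond that has to break is O9-C8, and no new bond has to form between atoms that stand apart. The drawing changes other connections as well. C3-C6 drops to a single bond. C6-C8 rises to a double bond. O9-C3 rises to a double bond.

The reactant holds a four-membered ring with one oxygen atom and one carbon-carbon double bond in it. The trifluoromethyl group stands on C3, and C8 carries a hydrogen atom and a furan ring. C6 bears one hydrogen atom. O9 is joined to C3 and to C8 in the reactant and to C3 alone in the product, where it is the oxygen of a ketone. C8 is a stereocentre as drawn; in the product it is a member of the carbon-carbon double bond and still holds the furan ring, so the stereocentre is gone. The drawn product is an open chain: trifluoromethyl group, C3, C6, C8, furan ring, in that order.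

As drawn, from left to right, this step is a four-electron ring opening of a 2H-oxete.

What follows concerns this one calculated path and claims nothing beyond it. The drawing leaves open how high the path climbs and where its transition state stands. For the numbers, energies are given in electronic energy at B3LYP-D3(BJ)/def2-SVP in the gas phase and a barrier is counted from the minimum at the reactant end of the path, unless something else is named. Likewise, by bond order is meant the Wiberg bond order in the IAO basis, by charge the IAO charge. The path runs in one stage.

The bond to follow is O9-C8, which joins the ring oxygen to the carbon bearing the furan ring. 50% of the way along the stretch of the path in which the bonds change, the electronic energy at B3LYP-D3(BJ)/def2-SVP in the gas phase lies 14.2 kcal/mol above the minimum at the reactant end of the path; O9-C8 measures 1.96 Å (bond order 0.50).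

Where does the transition state lie? The transition state lies at 52% of the stretch of the path in which the bonds change.

How far has the breaking bond O9-C8 changed at the transition state? At the transition state the breaking bond stands at 49% of its change in bond order; under 40% counts as early and over 60% as late, so it is central; the per cent of the stretch measures something else, the place on the way.

How high is that saddle point? The calculation places a barrier that comes to 14.2 kcal/mol above the minimum at the reactant end of the path, in electronic energy at B3LYP-D3(BJ)/def2-SVP in the gas phase. The same saddle point carries a barrier that comes to 18.5 kcal/mol above the minimum at the reactant end of the path, in electronic energy at ωB97M-V/def2-TZVP//B3LYP-D3(BJ)/def2-SVP in the gas phase.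

At what point of the stretch has O9-C8 made half of its change? O9-C8 has made half of its change by 53% of the stretch of the path in which the bonds change.

For O9-C8 beyond the transition state, 77% of the way along the stretch of the path in which the bonds change, the electronic energy at B3LYP-D3(BJ)/def2-SVP in the gas phase lies 10.0 kcal/mol above the minimum at the reactant end of the path; O9-C8 measures 2.15 Å (bond order 0.23).

The path goes on beyond the point at 77% of that stretch: the energy there is still 44.6 kcal/mol above the minimum at the product end of the path. The step has a reaction energy that comes to -34.6 kcal/mol between the minima at the two ends of the path, in electronic energy at B3LYP-D3(BJ)/def2-SVP in the gas phase.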